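I start with what is drawn: `c1cc[n:4]cc1.CCC[C@@H:6](C)[Cl:3]>>CCC[C@H:6](C)[n+:4]1ccccc1.[Cl-:3]`. I read the groups first. C6 carries a methyl group, a propyl chain, a hydrogen and Cl3. The partner `c1cc[n:4]cc1` is a six-membered ring with one nitrogen. That nitrogen is N4. It has a ring carbon on each side and no formal charge. On the right of the arrow, N4 bears a formal plus charge and is bonded to C6. Cl3 stands alone as an anion. I fix the changes now. N4-C6 forms. C6-Cl3 breaks. As drawn, from left to right, this step is a Menshutkin-type alkylation of an azine at nitrogen by an alkyl halide.

Next I set out what one would expect from these structures. The forecaster pictured N4 attacking C6 from the side opposite Cl3. The forecaster argued that the two alkyl branches on C6 would get in the way of N4. The forecaster thought the lone pair of N4 would be available. It reasoned that chloride would be a competent leaving group. The forecaster inferred a figure for the barrier from these points. The forecaster assumed that the two bonds would change together in one motion. It reasoned that a secondary carbon and a moderate nucleophile would keep the transition state near the midpoint, central. The forecaster expected a single saddle and no hidden intermediate. That would make the path one stage.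

Now I go to the calculation, and I settle my terms first. Barriers are counted from the complex of the two partners; unless something else is named they are given in electronic energy, in a conductor-like polarizable continuum model of acetonitrile, at B3LYP-D3(BJ)/ma-def2-SVP (with p functions on hydrogen); the geometries were optimised in that medium too. By bond order is meant the Wiberg bond order in the IAO basis.

Where does the transition state lie? The transition state lies at 40% of the stretch of the path in which the bonds change. The blind forecast that the transition state would be central holds: the two forming and breaking bonds have made 41% of their change in bond order at the transition state, on average: by that measure (under 40% early, over 60% late) it is central; where it lies on the way, in per cent of the stretch, is another measure.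

How high is that saddle? The calculation gives a barrier of 23.4 kcal/mol in electronic energy above the complex of the two partners at ωB97M-V/def2-TZVP//B3LYP-D3(BJ)/ma-def2-SVP (with p functions on hydrogen) in a conductor-like polarizable continuum model of acetonitrile. On the path itself I take a barrier of 16.3 kcal/mol in electronic energy above the complex of the two partners at B3LYP-D3(BJ)/ma-def2-SVP (with p functions on hydrogen) in a conductor-like polarizable continuum model of acetonitrile. The blind forecast of 25.0 kcal/mol for the barrier in electronic energy above the complex of the two partners at B3LYP-D3(BJ)/ma-def2-SVP (with p functions on hydrogen) in a conductor-like polarizable continuum model of acetonitrile came out 8.7 kcal/mol too high.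

Do N4-C6 and C6-Cl3 change together or one after the other? The blind forecast that the two bonds would change together along the path does not hold: along the path C6-Cl3 changes before N4-C6. C6-Cl3 reaches half of its change at 34% of the stretch of the path in which the bonds change, and N4-C6 reaches half of its change at 63% of that stretch.

In how many stages do the bonds move? The blind forecast that the path would run in one stage holds: along the path the bonds change in one stage.

I walk on along the path and watch N4, C6 and Cl3. 49% into the stretch of the path in which the bonds change, the electronic energy at B3LYP-D3(BJ)/ma-def2-SVP (with p functions on hydrogen) in a conductor-like polarizable continuum model of acetonitrile stands at 15.5 kcal/mol above the complex of the two partners; N4-C6 is 2.27 Å long (bond order 0.30), C6-Cl3 is 2.59 Å long (0.26).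

I check the same three atoms once more. 100% into that stretch the energy stands at -8.2 kcal/mol; N4-C6 is 1.67 Å long (bond order 0.82), C6-Cl3 is 3.13 Å long (0.02).

The point at 100% of that stretch is not the path's end: its energy stands 14.3 kcal/mol above the minimum at the product end of the path. A -22.5 kcal/mol reaction energy in electronic energy between the minima at the two ends of the path at B3LYP-D3(BJ)/ma-def2-SVP (with p functions on hydrogen) in a conductor-like polarizable continuum model of acetonitrile is the calculation's figure for the whole step. B3LYP-D3(BJ)/ma-def2-SVP puts this step's reaction energy too low: on the same geometries ωB97M-V/def2-TZVP gives -15.3 kcal/mol.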